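`COB(OC)[C@@H]1C[C@@H:6]2[C:7](=O)[O:1][C@H:4]1[CH:9]=[CH:3]2`

In the reactant, C4 carries the ring oxygen O1 and stands next to the saturated ring carbon that bears the dimethoxyboryl group, while C6 carries the carbonyl carbon C7 and stands next to a methylene group. Three bridges join C4 to C6: O1 with C7, C9 with C3 and their double bond, and the two saturated carbons. The step as drawn runs `COB(OC)[C@@H]1C[C@@H:6]2[C:7](=O)[O:1][C@H:4]1[CH:9]=[CH:3]2>>O=[C:7]=[O:1].COB(OC)[C@@H]1C[CH:6]=[CH:3][CH:9]=[CH:4]1`. The step drawn here, read from left to right, is a retro-Diels-Alder loss of carbon dioxide from the bicyclic adduct of a 2-pyrone and an alkene. Two bonds break, C6-C7 and C4-O1, and C7 and O1 leave in carbon dioxide. In the other product, a cyclohexadiene, the dimethoxyboryl group stays on its ring carbon.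

The forecaster reasoned that C4-O1 would be the weaker bond and would open ahead of C6-C7. The forecaster argued that stretching C4-O1 would let O1 share electron density with the carbonyl oxygen as an incipient carboxylate. The forecaster thought that early cleavage of C6-C7 would place anionic character on a carbon next to a carbonyl with no comparable stabilization until the oxygen bond had opened. Both bonds should be clearly engaged at a single transition state, and the path should run in one continuous stage. The transition state should lie near the middle of the path. The forecaster guessed a value for the barrier as well.

For the calculation, the level is B3LYP-D3(BJ)/def2-SVP in the gas phase and the energies are given in electronic energy, unless something else is named; a barrier is counted from the minimum at the reactant end of the path. Throughout, the bond orders are of Wiberg's kind, in the IAO basis. The two bonds to watch along the path are C6-C7 and C4-O1. 3% into the stretch of the path in which the bonds change, the electronic energy at B3LYP-D3(BJ)/def2-SVP in the gas phase stands at 8.1 kcal/mol above the minimum at the reactant end of the path; C6-C7 is 1.53 Å long (bond order 0.93), C4-O1 is 1.63 Å long (0.80).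

How high is the saddle point? The calculation gives a barrier of 38.1 kcal/mol in electronic energy above the minimum at the reactant end of the path at ωB97M-V/def2-TZVP//B3LYP-D3(BJ)/def2-SVP in the gas phase. The path's own figure is a barrier of 30.7 kcal/mol in electronic energy above the minimum at the reactant end of the path at B3LYP-D3(BJ)/def2-SVP in the gas phase. The blind forecast of 29.0 kcal/mol for the barrier in electronic energy above the minimum at the reactant end of the path at B3LYP-D3(BJ)/def2-SVP in the gas phase lies 1.7 kcal/mol under the calculated value and counts as a hit.

Where does the transition state lie? The transition state lies at 52% of the stretch of the path in which the bonds change. As for its character, the blind forecast that the transition state would be central holds: the two breaking bonds have made 53% of their change in bond order at the transition state, on average: by that measure (under 40% early, over 60% late) it is central; where it lies on the way, in per cent of the stretch, is another measure.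

Do the two bonds change together or one after the other? The blind forecast that C4-O1 would change before C6-C7 along the path holds: along the path C4-O1 changes before C6-C7. C4-O1 reaches half of its change at 37% of the stretch of the path in which the bonds change, and C6-C7 reaches half of its change at 63% of that stretch. At the transition state, C6-C7 is less advanced than C4-O1.

How many stages does the path pass through? The blind forecast that the path would run in one stage holds: the path has a single stage.

On the descent from the saddle point, C6-C7 and C4-O1 remain the bonds to look at. 98% into the stretch of the path in which the bonds change, the electronic energy at B3LYP-D3(BJ)/def2-SVP in the gas phase stands at 9.9 kcal/mol above the minimum at the reactant end of the path; C6-C7 is 2.36 Å long (bond order 0.09), C4-O1 is 2.56 Å long (0.02). The point at 98% of that stretch is not the path's end: its energy stands 19.3 kcal/mol above the minimum at the product end of the path. The step has a reaction energy of -9.4 kcal/mol in electronic energy between the minima at the two ends of the path at B3LYP-D3(BJ)/def2-SVP in the gas phase.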